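How far have the two carbon-nitrogen bonds of a diazirine ring stretched at the top of the path, and how high is that top? The step as drawn is `CC(C)OC[C@@:7]1([Cl:1])[N:9]=[N:5]1>>CC(C)OC[C:7][Cl:1].[N:9]#[N:5]`. As drawn, from left to right, this step is a loss of dinitrogen from a diazirine to a carbene. The reactant `CC(C)OC[C:7]1([Cl:1])[N:9]=[N:5]1` holds a three-membered ring. Its carbon, C7, carries Cl1 and a methylene group, and the methylene is bonded to an oxygen atom that bears an isopropyl group. The two ring nitrogens, N9 and N5, are joined by a double bond. Two bonds must break, C7-N9 and C7-N5. The products are `CC(C)OC[C:7][Cl:1]` and `[N:9]#[N:5]`; N9-N5 is drawn as a triple bond in the second, and C7 keeps Cl1 and the methylene group in the first.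

The optimised reactant has a C7-N9 distance of 1.44 Å at the reactant end of the path and a C7-N5 distance of 1.44 Å. Do these two bonds stay equal as the ring opens? C7-N9 at the transition state, 2.05 Å, is longer than C7-N5, 1.77 Å. Which of them carries the motion across the saddle point? The optimised structure there has a single imaginary frequency of 517i cm-1. Of the stretching of the two breaking bonds in the imaginary mode, C7-N9 makes up 58%.

How much of each bond remains at this point? For that question, by bond order is meant the Wiberg bond order in the IAO basis, by charge the IAO charge, at B3LYP-D3(BJ)/def2-SVP. The bond order of C7-N5 at the transition state, 0.62, is larger than that of C7-N9, 0.51. Measured along the path, C7-N9 has made 47% of its change in bond order at the transition state, and C7-N5 has made 36% of its change in bond order. On average the two breaking bonds stand at 42% of their change in bond order, and this is a central transition state. And what of N9-N5 and C7-Cl1? The saddle point has an N9-N5 bond order of 2.41 at the transition state and a C7-Cl1 bond order of 1.14. Does C7 take up electrons as the ring opens? The path runs from C7 with a charge of 0.14 e at the reactant end of the path to C7 with a charge of -0.09 e at the transition state.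

Do the two bonds go in one motion, or does the path pause at a structure with only one of them gone? Along the path the bonds change in one stage.

How high is the climb, and where does it end? What follows is electronic energy at ωB97X-D/def2-TZVP on geometries from B3LYP-D3(BJ)/def2-SVP in the gas phase wherever nothing else is named, with each barrier counted from the minimum at the reactant end of the path. The calculation gives a barrier of 36.1 kcal/mol in electronic energy above the minimum at the reactant end of the path at ωB97X-D/def2-TZVP//B3LYP-D3(BJ)/def2-SVP in the gas phase. The step ends with a reaction energy of 8.7 kcal/mol in electronic energy between the minima at the two ends of the path at ωB97X-D/def2-TZVP//B3LYP-D3(BJ)/def2-SVP in the gas phase.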